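Let us begin with what the forecaster could see. It had the drawing, the list of bonds that change, the level and the medium. It had no number from the calculation. You start from the same place, so take a moment with the reaction as it was given: `NO/[C:5](=[CH:8]/N)[CH3:3].C[CH:2]=[CH2:7]>>C[CH:2]([CH3:7])[CH:8](N)[C:5](ON)=[CH2:3]`. Partner A is `[CH3:3]/[C:5](=[CH:8]\N)ON`, which bears C3, C5, H3 and C8, and partner B is `[CH2:7]=[CH:2]C`, which bears C2 and C7.

Look at partner A. C5 carries the oxygen of an aminooxy group and also C3, a methyl carbon that holds H3. A double bond joins C5 to C8, and C8 bears an amino group. Partner B has its double bond between C2 and C7, with a methyl group on C2.

What has to happen? C3-H3 breaks and C7-H3 forms, so H3 moves from one partner to the other. C8-C2 closes as a new bond. C8-C5 drops to a single bond, C5-C3 rises to a double bond, and C2-C7 drops to a single bond. Now count the reacting atoms: C3, H3, C7, C2, C8 and C5 make a ring of six at the transition state.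

What would you expect from this drawing alone? The forecaster pictured a thermal ene reaction. The forecaster reasoned that partner A served as the ene and partner B as the enophile. The forecaster thought that the two nitrogen-bearing groups made partner A electron-rich. The forecaster argued that partner B was unactivated and offered no complementary polarity to lower the barrier. The forecaster judged ene reactions of simple alkenes to be intrinsically difficult. The lone pair on the nitrogen at C8 should assist bond formation there only slightly. The forecaster inferred its figure for the barrier from these thoughts. The forecaster reasoned that the step should release a moderate amount of energy. That should place the transition state in the middle of the path. The forecaster pictured C3-H3 stretched and C8-C2 still long at that point.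

Now to the calculation. How high is the climb? What follows is electronic energy at ωB97M-V/def2-TZVP on geometries from B3LYP-D3(BJ)/def2-SVP in the gas phase wherever nothing else is named, with each barrier counted from the separated molecules. Keeping the structures of the saddle point and of the minima on both sides as B3LYP-D3(BJ)/def2-SVP gave them, the barrier in electronic energy above the separated molecules in the gas phase is 29.5 kcal/mol at B3LYP-D3(BJ)/def2-SVP, 36.2 kcal/mol at M06-2X/def2-TZVP and 37.1 kcal/mol at ωB97M-V/def2-TZVP. The blind forecast of 31.0 kcal/mol for the barrier in electronic energy above the separated molecules at ωB97M-V/def2-TZVP//B3LYP-D3(BJ)/def2-SVP in the gas phase came out 6.1 kcal/mol too low.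

What does the saddle point cost each partner? You can pull the two apart there and price each one. The calculation assigns partner A an electronic distortion energy of partner A of 39.2 kcal/mol at B3LYP-D3(BJ)/def2-SVP in the gas phase. Partner B comes with an electronic distortion energy of partner B of 16.2 kcal/mol at B3LYP-D3(BJ)/def2-SVP in the gas phase. On the other side of the ledger stands an electronic interaction energy of -25.8 kcal/mol between the two distorted partners at the transition state at B3LYP-D3(BJ)/def2-SVP in the gas phase.

And the frontier orbitals? Partner A has the HOMO of partner A at -4.7 eV at B3LYP-D3(BJ)/def2-SVP and the LUMO of partner A at 1.5 eV at B3LYP-D3(BJ)/def2-SVP. Partner B has the HOMO of partner B at -7.0 eV at B3LYP-D3(BJ)/def2-SVP and the LUMO of partner B at 0.4 eV at B3LYP-D3(BJ)/def2-SVP. The gap from the HOMO of partner B to the LUMO of partner A at B3LYP-D3(BJ)/def2-SVP, 8.5 eV, is larger than the gap from the HOMO of partner A to the LUMO of partner B at B3LYP-D3(BJ)/def2-SVP, 5.1 eV.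

Turn now to the lengths, and take the new carbon-carbon bond. The optimised saddle point has a C8-C2 distance of 2.20 Å at the transition state, and the path ends with a C8-C2 distance of 1.56 Å at the product end of the path. The blind forecast of 2.15 Å for C8-C2 at the transition state came out 0.05 Å too short, which counts as a hit.

What about the hydrogen? The path opens with a C3-H3 distance of 1.10 Å at the reactant end of the path, and at the saddle point you meet a C3-H3 distance of 1.41 Å at the transition state. On that distance, the forecast of 1.40 Å for C3-H3 came out 0.01 Å too short, which counts as a hit. Where H3 arrives, the saddle point has a C7-H3 distance of 1.40 Å, and the path closes with a C7-H3 distance of 1.10 Å at the product end of the path.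

How far has each bond come? By bond order is meant the Wiberg bond order in the IAO basis, by charge the IAO charge, at B3LYP-D3(BJ)/def2-SVP. For the two bonds at H3, C3-H3 stands at 52% of its change in bond order at the transition state, and C7-H3 stands at 49% of its change in bond order. C3-H3 and C7-H3 are about equally far along at the transition state. For the new carbon-carbon bond, C8-C2 stands at 40% of its change in bond order at the transition state. The three remaining bonds of the ring appear as C5-C3 with a bond order of 1.31, C8-C5 with a bond order of 1.38 and C2-C7 with a bond order of 1.39. The three forming and breaking bonds have made 47% of their change in bond order on average, and the calculation reports a synchronicity of 0.93 at the transition state.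

Where on the path does that put the saddle point? The blind forecast that the transition state would be central holds: this is a central transition state.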